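On seeing `C[CH2:8][NH:3][CH:9](O)[CH2:4]O` and the two products, the forecaster pictured a hydrogen passed round a loop of atoms. The drawn structures say this much. H8 sits on C8, the carbon next to N3. On the other side of N3 stands C9, which bears a hydroxyl group and the hydroxymethyl carbon C4. In the step, C8-H8 breaks, C9-C4 breaks, and C4-H8 forms. C4 leaves with its hydroxyl group and with H8 as `CO`. What stays is `C/[CH:8]=[NH+:3]/[CH-:9]O`, drawn with a positive formal charge on N3 and a negative one on C9. The labelled equation is `C[CH2:8][NH:3][CH:9](O)[CH2:4]O>>C/[CH:8]=[NH+:3]/[CH-:9]O.O[CH3:4]`.

The forecaster reasoned that C4 would be a poor place to deliver a hydrogen. It thought that C4 could accept H8 only once its link to C9 had been stretched a good way. The forecaster argued that the neutral starting material would have to separate charge on the way to the product, and it expected no help from either hydroxyl group. The forecaster concluded that the step should cost a great deal of energy, and that the transition state should therefore be late. It pictured the migrating hydrogen as one that would already lie closer to C4 than to C8. The forecaster judged that a cleavage of this kind would be costly even for a neutral product, and that the charge separation should add to the barrier.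

Now to the calculation, starting with the geometry. At the start, the optimised structure has C8-H8 measuring 1.11 Å at the reactant end of the path and C9-C4 measuring 1.53 Å. The hydrogen's new partner comes next, and the saddle point shows C4-H8 measuring 1.48 Å at the transition state. On that distance, the forecast of 1.35 Å for C4-H8 is 0.13 Å shorter than the calculated value and counts as a hit. For reference, the finished methanol has C4-H8 measuring 1.10 Å at the product end of the path. The hydrogen's old partner is C8, and the computed structure at the top has C8-H8 measuring 1.37 Å at the transition state. The forecast of 1.50 Å for C8-H8 is 0.13 Å longer than the calculated value and counts as a hit. Even so, the guess that H8 would already lie closer to C4 than to C8 does not hold: it is still closer to C8. The carbon-carbon link is the remaining distance to look at, and the same structure has C9-C4 measuring 2.61 Å.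

Lengths alone do not tell how much bonding is left, and for that a convention is needed: bond orders are Wiberg bond orders in the IAO basis and charges are IAO charges, at B3LYP-D3(BJ)/def2-SVP. By this count the saddle point has C9-C4 with a bond order of 0.23 at the transition state and C8-H8 with a bond order of 0.50, along with C4-H8 with a bond order of 0.45. The bond between C9 and N3, drawn single on both sides of the equation, appears as C9-N3 with a bond order of 1.38. Put as progress, C9-C4 has made 77% of its change in bond order, while C8-H8 has made 47% of its change in bond order. For the new bond, C4-H8 has made 48% of its change in bond order. As for the sequence, along the path C9-C4 changes before C8-H8, and along the path C4-H8 and C8-H8 change together. Along the path the bonds change in one stage. The charges on the departing carbon are worth a glance: the calculation assigns a charge of -0.06 e on C4 at the reactant end of the path and then a charge of -0.30 e on C4 at the transition state. The average over the bonds is the measure for where the top of the path lies, and the three forming and breaking bonds have made 57% of their change in bond order on average. Regarding the place of the saddle point, the blind forecast that the transition state would be late does not hold: the transition state is central.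

That leaves the energies, with one convention for them: unless something else is named, an energy here is an electronic energy at ωB97M-V/def2-TZVP on geometries from B3LYP-D3(BJ)/def2-SVP in the gas phase, and a barrier is counted from the minimum at the reactant end of the path. The two ends of the path are separated by a 57.9 kcal/mol reaction energy in electronic energy between the minima at the two ends of the path at ωB97M-V/def2-TZVP//B3LYP-D3(BJ)/def2-SVP in the gas phase. The climb from `CCNC(O)CO` to the saddle point comes out as a barrier in electronic energy above the minimum at the reactant end of the path at ωB97M-V/def2-TZVP//B3LYP-D3(BJ)/def2-SVP in the gas phase that comes to 83.2 kcal/mol. Against this figure, the blind forecast of 64.0 kcal/mol for the barrier in electronic energy above the minimum at the reactant end of the path at ωB97M-V/def2-TZVP//B3LYP-D3(BJ)/def2-SVP in the gas phase lies 19.2 kcal/mol under the calculated value.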